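The step as drawn: `[BH3-:1][NH3+:9].C/[N:3]=[CH:4]/c1ccc(Cl)cc1>>[BH2:1][NH2:9].C[NH:3][CH2:4]c1ccc(Cl)cc1`. As drawn, from left to right, this step is a transfer of two hydrogens from an amine borane to an imine. In the amine borane, boron B1 carries three hydrogens, H1 among them, and a formal negative charge, while its bonded neighbour, nitrogen N9, carries three hydrogens, H9 among them, and a formal positive charge. In the imine, N3 bears a methyl group and no hydrogen, and C4 bears one hydrogen and a benzene ring with chlorine para to C4. The hydrogens that leave sit on neighbouring atoms, and the atoms that take them up are neighbours too. H9 passes from N9 to N3: H9-N9 breaks and H9-N3 forms. H1 passes from B1 to C4: B1-H1 breaks and H1-C4 forms. C4-N3 drops to a single bond. On the right of the arrow, C4 holds two hydrogens beside its ring, N3 holds the former H9 beside its methyl group and C4, and B1 and N9 each hold two hydrogens and no formal charge. One level serves throughout, B3LYP-D3(BJ)/def2-SVP, and the energies are electronic; no structure was relaxed in a solvent model: each such model acts on the gas-phase geometries as they are; a barrier is counted from the separated molecules. For this step the calculation gives a barrier of 7.1 kcal/mol in the gas phase and of 12.3 kcal/mol in a conductor-like polarizable continuum model of toluene, and the shift is +5.2 kcal/mol. Across the 117 steps counted in this class, the shifts centre on a median of +5.2 kcal/mol, with eight of ten inside +3.7 kcal/mol to +6.1 kcal/mol; this step belongs to those counted and lies within that span. Should a further step of the class come up, the class's rule gives that step's barrier in the conductor-like model of toluene as the one in the gas phase plus 5.2 kcal/mol, plus or minus 1.5 kcal/mol, the span's greatest distance from the median; the margin takes up the spread of the shift: how near a continuum model comes to a real solvent is another matter. For the step at hand, 7.1 kcal/mol plus 5.2 kcal/mol gives 12.3 kcal/mol, the very value computed in the conductor-like model of toluene, to the tenth; the barrier in the gas phase, left as it is, lies 5.2 kcal/mol from the value computed in the conductor-like model of toluene. On the same geometries the more reliable ωB97M-V/def2-TZVP gives this step a gas-phase barrier of 14.1 kcal/mol.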